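B: With one molecule and no partner on the left of the arrow, how high is the barrier of this step?

A: Take the step as drawn: `[O:6]([C:9](C)(C)[CH3:4])[C:8](N(c1sc(-c2ccc(c(OC)c2)-n2cc(C)nc2)cn1)[C@H](c1ccc(F)cc1)C)=[O:2]>>O(C)c1c(-n2cc(C)nc2)ccc(-c2sc(N([C:8](=[O:6])[OH:2])[C@H](c3ccc(cc3)F)C)nc2)c1.[CH2:4]=[C:9](C)C`.

A: Read left to right, the step is a loss of isobutene from a tert-butyl carbamate.

B: Which bonds form and which break?

A: One forms, O2-H4, and two break, O6-C9 and C4-H4. H4 sits on C4, one of the three methyl carbons of the tert-butyl group, and C9 is the carbon that holds them. On the left, C8 is doubly bonded to O2 and singly bonded to O6. On the right, the drawing has those two swapped: C8-O2 turns into a single bond and C8-O6 rises to a double bond. C9-C4 rises to a double bond in isobutene.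

B: What else is attached near the reacting atoms?

A: C8 also bears a nitrogen. That nitrogen carries a five-membered ring of sulfur, nitrogen and carbon atoms, and a chiral ethyl group with a fluorophenyl ring.

B: What do the two breaking bonds measure to begin with?

A: They show O6-C9 at 1.47 Å in the path's first minimum and a C4-H4 distance of 1.09 Å at the start of the path.

B: At the transition state, is H4 closer to C4 or to O2, and how wide is the gap between O6 and C9?

A: The computed structure shows an O2-H4 separation of 1.43 Å and O6-C9 at 2.24 Å and C4-H4 at 1.24 Å at the saddle point.

B: And what does O2-H4 measure in the finished acid?

A: The calculation gives an O2-H4 distance of 0.98 Å in the path's last minimum.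

B: How much bond do those three contacts carry at the transition state?

A: Here the bond orders are Wiberg values, computed with GFN2-xTB. The computed values are a bond order of 0.26 for O2-H4 in the transition state, a bond order of 0.16 for O6-C9 and a bond order of 0.56 for C4-H4.

B: And the two bonds around C8?

A: They show a bond order of 1.36 for C8-O2 and a bond order of 1.44 for C8-O6.

B: What about the carbon-carbon bond of the coming alkene?

A: That one has a bond order of 1.36 for C9-C4.

B: Back to my question, then: how high?

A: Energies and geometries were obtained with a neural network potential, OrbMol v2. The potential stands in for ωB97M-V in def2-TZVPD. A small network taught on like steps at the potential's target DFT level adjusted the electronic energies and left the geometries unchanged. Gas-phase electronic energy is meant, counted from the reactant-side minimum. The step costs a barrier that comes to 39.1 kcal/mol. The barrier comes from one initial conformer.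

B: And where does it finish?

A: The step comes with a 10.5 kcal/mol reaction energy between the path's two minima, where the products stay together as one complex. The electronic energies include no zero-point energy, and a hydrogen moves in this step.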